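Start with the rings of `n1[c:8]([c:4](-[c:9]2[c:11](ccc[c:1]2[Cl:3])[Cl:7])[cH:2]c2c1nc(C)nc2)[NH:6][C:10](=O)c1ccco1`, case A: a pyrimidine ring is fused to a pyridine ring, and a benzene ring hangs from the pyridine ring by the single bond C9-C4, while C8 carries N6, which leads through the carbonyl carbon C10 to a furan ring. Now take `c1ccc(Nc2n[c:14](Cl)[c:17]([c:18]([NH:19]C(C)C)n2)-[c:12]2[c:13](F)ccc[c:15]2[Cl:16])cc1`, case B: here a lone pyrimidine ring meets a benzene ring through the single bond C17-C12, with an isopropylamino group on C18, a chlorine on C14 and an anilino group across the ring. What happens in both? In each the step is the passage of two linked aromatic rings through a common plane. You will read every figure from one source. The energies and geometries come from OrbMol v2, which is a neural network potential.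

What flanks each axis? Of the four atoms beside the axis of case A, C11 bears a chlorine, C1 bears a chlorine, C2 bears a hydrogen and C8 bears a nitrogen substituent. Next to the axis of case B, C13 bears a fluorine, C15 bears a chlorine, C18 bears a nitrogen substituent and C14 bears a chlorine. Read them side by side: each heterocycle offers a nitrogen substituent on one flank, and each benzene ring offers a chlorine. The cases part at the remaining atoms, with C2 against C14 on the heterocycle and C1 against C13 on the benzene ring.

Which atoms meet on the way through? In the flat form of case A C1 lines up with C2, and C11 with C8. Going through the plane brings C18 of case B past C15 and C14 past C13. How far do the rings turn? At the top of the barrier the angle between the two ring planes of case A comes to 17°; it is about 85° in the starting form and about 80° in the final form. At the top of the barrier the dihedral angle C1-C9-C4-C8 of case A comes to -163°. The angle between the two ring planes of case B goes from about 75° in the starting form to 5° at the top of the barrier and to about 75° in the final form. And where do the atoms come nearest? Where C1 of case A passes C2, Cl3···H2 closes to 2.38 Å at the top of the barrier, and where C11 of case A passes C8, Cl7···N6 closes to 2.88 Å at the top of the barrier. Where C18 of case B passes C15, the nearest approach is H19···Cl16 at 2.54 Å. What of the axis itself? In the starting form C9-C4 of case A is 1.49 Å, at the top of the barrier 1.50 Å, in the final form 1.49 Å. The angle C1-C9-C4 of case A goes from 122° in the starting form to 119° at the top of the barrier and to 122° in the final form. Does anything else move? The group joined through C8-N6 of case A turns as well.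

Numbers mean gas-phase electronic energy, measured from the starting form. Here you meet a saddle point 30.3 kcal/mol above the start for case A and a climb of 38.3 kcal/mol to the saddle point for case B. A single starting conformer stands behind each barrier. And how do the ends of the path compare? The end minus the start of case A is 0.3 kcal/mol, too little to call one the lower. The end minus the start of case B comes to 0.2 kcal/mol, and the two count as level. How do the barriers compare? The barrier of case B is 8.0 kcal/mol higher than that of case A. Before you pin that gap on the flanks, look back over the whole drawings, from the furan amide of case A to the anilino group of case B. The molecules differ in more than the groups beside the axis. Now a word on the path itself. Each molecule has one computed transition state here, and others may exist. Finally, remember where the figures come from. The potential was trained to match ωB97M-V in def2-TZVPD.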